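`[H]/N=[CH:6]/[CH:8](C)[CH:5](O)[OH:1]`

Notes to self: the bonds to make and break here all lie among C6, O1, C5 and C8, in `[H]/N=[CH:6]/[CH:8](C)[CH:5](O)[OH:1]>>C/[CH:8]=[CH:5]/O.[H]/N=[CH:6]/[OH:1]`. What changes in this step is this: a carbon-oxygen bond forms, a carbon-carbon bond breaks, a carbon-oxygen bond breaks and a carbon-carbon single bond becomes a double bond; the class of this step holds steps that start from one molecule, taken from two public data sets and computed anew, that share one pattern of such changes with it. Of a structure only the changing bonds, and which of them have an atom in common, decide on membership; 10 non-hydrogen atoms is the largest member's size.

The reactant is one open-chain molecule, a chain of three carbons: C6, C8, C5. C6 is the imine carbon, double-bonded to a nitrogen that carries a hydrogen, and it has one hydrogen of its own. C8, the middle carbon, bears a methyl group and one hydrogen. C5 bears one hydrogen and two hydroxyl groups; O1 is the oxygen of one of them, and the other oxygen has no label. No atom carries a formal charge. O1 is the atom that changes partner: C5-O1 breaks and C6-O1 forms. C8-C6 breaks, which cuts the chain between the imine carbon and the middle carbon. C5-C8 rises to a double bond. At the saddle point the reacting atoms O1, C5, C8 and C6 form a ring of four atoms. One molecule gives two. New in one product is the double bond between C5 and C8, with the methyl group on C8 and the unlabelled hydroxyl group on C5. New in the other is the oxygen on C6: O1, as a hydroxyl group, on the carbon that is double-bonded to nitrogen.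

B3LYP-D3(BJ)/def2-SVP, gas phase, for energies, geometries and harmonic frequencies alike; in this class one molecule passes through the saddle point, and both barriers count from the minimum at the reactant end of the path. Zero-point energy is what a molecule's vibrations keep at absolute zero; a barrier takes in its change from starting point to saddle point. This step has an electronic barrier of 74.2 kcal/mol; with zero-point energy it stands at 71.2 kcal/mol: a correction of -3.0 kcal/mol. 325 steps of the class are counted: their median correction is -3.1 kcal/mol, and four of five run from -4.3 kcal/mol to -2.0 kcal/mol; this step's correction lies inside that range. To estimate a further step of this class, take 3.1 kcal/mol off its electronic barrier and expect to be within 1.2 kcal/mol, as for at least four in five counted steps. The rule's answer for this step is 71.1 kcal/mol, the calculated barrier 71.2 kcal/mol; they part by 0.1 kcal/mol: inside the margin.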